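A: The forecaster's first look fell on `C[S@@:1]([CH2:6][CH3:2])=[N:3]S(=O)(=O)c1ccccc1Cl>>[CH2:2]=[CH2:6].C[S:1][NH:3]S(=O)(=O)c1ccccc1Cl`.

B: What did it make of that?

A: It thought at once that the ethyl group on S1 would give up a hydrogen from its terminal carbon, C2, to the nitrogen N3, and that ethylene would leave.

B: Name the step for me.

A: The step drawn here, read from left to right, is a syn elimination of a sulfilimine over five centres, the nitrogen taking the beta hydrogen, giving an alkene and a sulfenamide.

B: Read me the structures, atom by atom.

A: S1 carries a methyl group and the ethyl group, and it is doubly bound to N3. N3 carries a sulfonyl group with a chlorinated benzene ring. Across the reaction H2-N3 forms, H2-C2 breaks and C6-S1 breaks, so two bonds break and one forms. C2-C6 rises to a double bond, S1-N3 drops to a single bond, and S1 stays bonded to N3 in the sulfenamide.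

B: What did the forecaster reason about the height of the climb?

A: The forecaster pictured a cyclic transition state. It reasoned that the arylsulfonyl group would deactivate N3 as a base. It expected this poorer proton acceptor to raise the barrier somewhat.

B: And the lengths of the two breaking bonds?

A: It expected C6-S1 to be stretched at the transition state, since the heavy-atom bond should break more reluctantly than the hydrogen moves. The forecaster reasoned that H2 would stand roughly midway between C2 and N3.

B: What about the look of the transition state as a whole?

A: The forecaster reasoned from the height of the barrier and the energy balance of the step. It concluded that the transition state would sit near the middle of the path.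

B: Now the calculation. How high is the climb?

A: Unless something else is named, an energy here is an enthalpy at ωB97M-V/def2-TZVP on geometries from B3LYP-D3(BJ)/def2-SVP in the gas phase, and a barrier is counted from the minimum at the reactant end of the path. On that footing the calculation arrives at a 29.7 kcal/mol barrier in enthalpy above the minimum at the reactant end of the path at ωB97M-V/def2-TZVP//B3LYP-D3(BJ)/def2-SVP in the gas phase. The blind forecast of 31.0 kcal/mol for the barrier in enthalpy above the minimum at the reactant end of the path at ωB97M-V/def2-TZVP//B3LYP-D3(BJ)/def2-SVP in the gas phase came out 1.3 kcal/mol too high, which counts as a hit.

B: Where does the step end in energy?

A: The two ends of the path are separated by a -0.3 kcal/mol reaction energy in enthalpy between the minima at the two ends of the path at ωB97M-V/def2-TZVP//B3LYP-D3(BJ)/def2-SVP in the gas phase.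

B: Take the carbon-hydrogen bond next.

A: The optimised structure begins with H2-C2 at 1.10 Å at the reactant end of the path, and the saddle point has H2-C2 at 1.29 Å at the transition state. The forecast of 1.35 Å for H2-C2 came out 0.06 Å too long, which counts as a hit.

B: Now the bond to sulfur.

A: Here the reactant holds C6-S1 at 1.83 Å at the reactant end of the path, and the saddle point holds C6-S1 at 2.40 Å at the transition state. The forecast of 2.30 Å for C6-S1 came out 0.10 Å too short, which counts as a hit.

B: And the bond that forms?

A: The saddle point has H2-N3 at 1.41 Å, and the path ends with H2-N3 at 1.02 Å at the product end of the path. The same structure carries an angle H2-C2-C6-S1 of 1° at the transition state.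

B: Which measure do you take up next?

A: By bond order is meant the Wiberg bond order in the IAO basis, by charge the IAO charge, at B3LYP-D3(BJ)/def2-SVP. S1 carries a charge of 0.88 e on S1 at the reactant end of the path and then a charge of 0.53 e on S1 at the transition state. N3 carries a charge of -0.99 e on N3 at the reactant end of the path and then a charge of -0.85 e on N3 at the transition state. C6 carries a charge of -0.33 e on C6 at the reactant end of the path and then a charge of -0.21 e on C6 at the transition state.

B: What do the bonds look like at the saddle point?

A: There the calculation has H2-N3 with a bond order of 0.35, H2-C2 with a bond order of 0.53 and C6-S1 with a bond order of 0.45. Between the two carbons stands C2-C6 with a bond order of 1.37.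

B: Is there any intermediate on the way, and how does the hydrogen travel?

A: The path runs in one stage, and along the path H2-C2 and H2-N3 change together.

B: How far has each bond come, then?

A: H2-N3 stands at 41% of its change in bond order at the transition state. H2-C2 stands at 45% of its change in bond order. C6-S1 stands at 52% of its change in bond order. By this measure, the forecaster's guess that C6-S1 would break more reluctantly than the hydrogen moves does not hold. On average the three forming and breaking bonds stand at 46% of their change in bond order. The same point has a synchronicity of 0.93 at the transition state. The blind forecast that the transition state would be central holds: this is a central transition state.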